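`C[C@H:5]1[O:9][C@H:8]1C#N`

Look at what sits on the two ring carbons of this epoxide: C5 carries a methyl group and the hydrogen H5, C8 carries a cyano group and a hydrogen of its own, and O9 bridges the pair in a three-membered ring. You have the whole reaction in front of you as `C[C@H:5]1[O:9][C@H:8]1C#N>>C[C-:5]=[O+:9][CH2:8]C#N`. A class means here the same pattern of bonds that form, break or change their order, between the same elements; its members are steps of two public data sets, computed anew.

What do you see on the left of the arrow? You see a neutral molecule with no formal charge on any atom, and both ring carbons are drawn as stereocentres. Each ring carbon holds one carbon substituent and one hydrogen: the methyl group on C5, the cyano group on C8.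

Which bonds change? Start with the hydrogen H5. The C5-H5 bond breaks and the C8-H5 bond forms, so this hydrogen passes from one ring carbon to the other. The C5-C8 bond breaks as well, and that opens the ring. The C5-O9 bond rises to a double bond.

What is new on the right of the arrow? C5 now has no hydrogen: it holds the methyl group, the double bond to O9 and a formal negative charge. O9 carries a formal positive charge and stands inside an open chain, and C8 carries two hydrogens beside the cyano group. The two formal charges cancel, so the product is neutral as a whole. What stays untouched? Neither the methyl group nor the cyano group has a bond that changes, and O9 keeps its single bond to the carbon that bears the cyano group. Neither stereocentre remains as drawn.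

The geometries come from B3LYP-D3(BJ)/def2-SVP; the barriers, electronic energies in the gas phase, count from the minimum at the reactant end of the path. -0.4 kcal/mol: by so much this step's barrier moves from B3LYP/def2-SVP, 80.7 kcal/mol, to B3LYP-D3(BJ)/def2-SVP, 80.3 kcal/mol. Of its class 223 steps are computed alike: for them that move has a median of -0.3 kcal/mol, and eight of ten lie between -0.6 kcal/mol and +0.2 kcal/mol: this step lies inside that span. Between B3LYP/def2-SVP and B3LYP-D3(BJ)/def2-SVP the class's median move is small, -0.3 kcal/mol: on a next step of this class computed alike it is the allowance that counts: 0.5 kcal/mol around the barrier at B3LYP/def2-SVP with the median added, as in eight of ten or more of these steps. This step's own sum, 80.4 kcal/mol, misses its barrier at B3LYP-D3(BJ)/def2-SVP by 0.1 kcal/mol: within the allowance; taken as it is, the barrier at B3LYP/def2-SVP misses that at B3LYP-D3(BJ)/def2-SVP by 0.4 kcal/mol; this step is one of the 223 steps counted.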